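`C=[C:9](/[C:6](N)=[CH:4]\C)[NH2:3]`

How far does the barrier of this step shift between two kinds of calculation, and what do I allow for on a next step of its class?

Let us start from the drawing, where the amino group with nitrogen N3 sits on C9, a second amino group sits on the neighbouring C6, and a methyl group sits on C4: `C=[C:9](/[C:6](N)=[CH:4]\C)[NH2:3]>>C=[C:9]1[C-:6](N)[C@H:4](C)[NH2+:3]1`. In this step a carbon-nitrogen bond forms and a carbon-carbon double bond becomes a single bond; the steps of its class, steps that start from one molecule, taken from a public data set and computed anew, all share this pattern of bonds between the same elements. Of a structure only the changing bonds, and which of them have an atom in common, decide on membership; 10 non-hydrogen atoms is the largest member's size.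

The reactant is an open chain with no formal charge and two carbon-carbon double bonds: one joins a methylene end to C9, the other joins C6 to C4, and a single bond links C9 to C6. C9 and C6 carry no hydrogen, while C4 carries one. N3 carries two hydrogens and lies three bonds from C4 along the chain, by way of C9 and C6. Between these two atoms the new bond N3-C4 forms. C6-C4 drops to a single bond. The product has a four-membered ring of N3, C4, C6 and C9, with N3 and C6 opposite each other. N3 now bears a positive formal charge, C6 a negative formal charge beside its amino group, and C4 is a stereocentre.

On geometries from B3LYP-D3(BJ)/def2-SVP throughout: electronic energies in the gas phase, with barriers from the minimum at the reactant end of the path. This step's barrier is 71.0 kcal/mol at B3LYP-D3(BJ)/def2-SVP and 71.1 kcal/mol at ωB97M-V/def2-TZVP: it moves by +0.1 kcal/mol. Its class, 96 steps computed alike, has a median of -0.5 kcal/mol for that change, with eight of ten from -3.4 kcal/mol to +2.8 kcal/mol: this step lies inside that span. The class's median move is small, -0.5 kcal/mol, so it is the allowance that counts; for a next step of this class computed alike, add the class's median to its barrier at B3LYP-D3(BJ)/def2-SVP and allow 3.3 kcal/mol either way for the barrier at ωB97M-V/def2-TZVP: the sum lay that near in eight of ten or more of the steps counted. Two distances for this step: 0.1 kcal/mol between its barriers at B3LYP-D3(BJ)/def2-SVP and at ωB97M-V/def2-TZVP as they stand, 0.6 kcal/mol once the median is added (70.5 kcal/mol): the latter is within the allowance; for this one step adding the median widens the miss. This step belongs to the 96 steps counted.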